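I start with what the drawing shows. The diene is `C=CC(=C)Cl`, with labels `Cl[C:3]([CH:6]=[CH2:7])=[CH2:4]`. Its chlorine sits on C3, an inner carbon. C4 and C7 are the two methylene ends. The partner is `C=C(Br)C=O`, with labels `O=C[C:2](Br)=[CH2:8]`. Here C2 carries both the bromine and the aldehyde group. C8 is a plain methylene end.

Now the bonds. C7-C2 forms. C4-C8 forms. That closes a ring, and the product is `O=C[C@:2]1(Br)[CH2:7][CH:6]=[C:3](Cl)[CH2:4][CH2:8]1`. C7-C6 drops to a single bond. C3-C4 drops to a single bond. C2-C8 drops to a single bond. C6-C3 rises to a double bond. The chlorine ends up on the new double bond. C2 becomes a stereocentre that bears bromine, the aldehyde group and two ring carbons.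

At the saddle point the reacting atoms form a ring of six atoms. The diene is s-cis there and the approach is endo. The saddle point and the minima on both sides were optimised at B3LYP-D3(BJ)/def2-SVP. Every other level is a single point on those geometries.

What is open? How high is the barrier at the geometry's own level? What do the other two levels make of it? And what does each give for the reaction energy?

I need a convention before any energy: barriers are counted from the separated molecules; unless something else is named they are given in electronic energy, in the gas phase, at B3LYP-D3(BJ)/def2-SVP.

I take the geometry's own level as my reference. For the climb to the saddle point the calculation finds a 7.4 kcal/mol barrier in electronic energy above the separated molecules at B3LYP-D3(BJ)/def2-SVP in the gas phase. The way through to the product comes with a -49.6 kcal/mol reaction energy in electronic energy between the separate, relaxed molecules of the two sides at B3LYP-D3(BJ)/def2-SVP in the gas phase.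

Next I keep the name of the method and change the basis set. The single points yield an 11.1 kcal/mol barrier in electronic energy above the separated molecules at B3LYP-D3(BJ)/def2-TZVP//B3LYP-D3(BJ)/def2-SVP in the gas phase. Set against my reference, in electronic energy in the gas phase, the change from B3LYP-D3(BJ)/def2-SVP to B3LYP-D3(BJ)/def2-TZVP//B3LYP-D3(BJ)/def2-SVP raises the barrier, counted from the separated molecules, by 3.7 kcal/mol. The two sides are separated by a -42.0 kcal/mol reaction energy in electronic energy between the separate, relaxed molecules of the two sides at B3LYP-D3(BJ)/def2-TZVP//B3LYP-D3(BJ)/def2-SVP in the gas phase.

The third level remains. It puts a 15.0 kcal/mol barrier in electronic energy above the separated molecules at ωB97X-D/def2-TZVP//B3LYP-D3(BJ)/def2-SVP in the gas phase in front of the two molecules. For the product side I note a -48.8 kcal/mol reaction energy in electronic energy between the separate, relaxed molecules of the two sides at ωB97X-D/def2-TZVP//B3LYP-D3(BJ)/def2-SVP in the gas phase. Against my reference again, in electronic energy in the gas phase, the change from B3LYP-D3(BJ)/def2-SVP to ωB97X-D/def2-TZVP//B3LYP-D3(BJ)/def2-SVP raises the barrier, counted from the separated molecules, by 7.6 kcal/mol.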